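`CC/[CH:9]=[S+:5]/[O-:3].FC(F)(F)[C:6]#[CH:2]`

Student: If only the group on C6 of the alkyne changes, what happens to this ring closure?

Tutor: The single change is that group: trifluoromethyl in `C#CC(F)(F)F`, (methoxycarbonyl)methyl in `C#CCC(=O)OC`. Both alkynes meet the same partner, `CC/[CH:9]=[S+:5]/[O-:3]`, in which C9 is double-bonded to S5, S5 carries a formal positive charge and O3 a formal negative one. The trifluoromethyl reaction is drawn as `CC/[CH:9]=[S+:5]/[O-:3].FC(F)(F)[C:6]#[CH:2]>>CC[C@@H:9]1[S:5][O:3][CH:2]=[C:6]1C(F)(F)F`. Read the labels with care: C9-C6 forms at one end of the triple bond and O3-C2 forms at the other, closing a ring of five atoms through S5. The changed group therefore stands directly on an atom that receives a new bond, while C2 carries only its hydrogen.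

Three questions are open. How high is the barrier in each member? How far has each new bond come at the transition state? What charge sits on each alkyne carbon there?

Start with the energy convention: unless something else is named, an energy here is an electronic energy at ωB97M-V/def2-TZVP on geometries from B3LYP-D3(BJ)/def2-SVP in the gas phase and a barrier is counted from the separated molecules. For the barrier itself, from the (methoxycarbonyl)methyl member to the trifluoromethyl member the barrier in electronic energy above the separated molecules at ωB97M-V/def2-TZVP//B3LYP-D3(BJ)/def2-SVP in the gas phase goes down by 5.6 kcal/mol, from 21.8 kcal/mol to 16.2 kcal/mol.

Now look at each transition state, and for that you need another convention: bond orders are Wiberg bond orders in the IAO basis and charges are IAO charges, at B3LYP-D3(BJ)/def2-SVP. The group stands on C6. The bond to ask about is therefore C9-C6, and then O3-C2. C9-C6 and O3-C2 are about equally far along at the transition state of the (methoxycarbonyl)methyl member, and at the transition state of the trifluoromethyl member, O3-C2 and C9-C6 are about equally far along. As for the place on the path, the transition state is early in both members. Setting the two members side by side, the two members are about the same in the share of its change in bond order that C9-C6 has made, the share of its change in bond order that O3-C2 has made, the charge on C9 and the charge on O3, all at the transition state.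

Where does the step end? The two products are drawn as `CC[C@@H]1SOC=C1C(F)(F)F` and `CC[C@H]1SOC=C1CC(=O)OC`. At the end of the step, the reaction energy in electronic energy between the separate, relaxed molecules of the two sides at ωB97M-V/def2-TZVP//B3LYP-D3(BJ)/def2-SVP in the gas phase for the trifluoromethyl member, -60.4 kcal/mol, is lower than that for the (methoxycarbonyl)methyl member, -53.6 kcal/mol.

Return now to the two alkyne carbons at the transition state. On C6, the carbon that bears the group, the charge on C6 at the transition state of the (methoxycarbonyl)methyl member, -0.08 e, is more positive than that at the transition state of the trifluoromethyl member, -0.18 e. On C2, at the other end of the triple bond, the charge on C2 at the transition state of the (methoxycarbonyl)methyl member, -0.12 e, is more negative than that at the transition state of the trifluoromethyl member, -0.06 e.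

Does the charge on C2 go along with the barrier in this pair?

In this pair the lower barrier in electronic energy above the separated molecules at ωB97M-V/def2-TZVP//B3LYP-D3(BJ)/def2-SVP in the gas phase goes with the less negative charge on C2 at the transition state.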